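Where along its path does the saddle point of this step lie, and does the step go with its class? At the reactant end of the path, before any bond has started to change, there are two separate molecules. The step as drawn is `[CH:5]#[N+:4][NH-:7].CS(=O)(=O)/[CH:3]=[CH:8]/C>>CS(=O)(=O)[C@@H:3]1[NH:7][N:4]=[CH:5][C@H:8]1C`. The step drawn here, read from left to right, is a 1,3-dipolar cycloaddition of a nitrile imine to an alkene.

The nitrile imine `[CH:5]#[N+:4][NH-:7]` is a chain of three heavy atoms: C5, N4 and N7. C5 carries one hydrogen and is joined to N4 by a triple bond. N4 bears the formal positive charge. N7 bears the formal negative charge and one hydrogen, and a single bond joins it to N4. Hydrogen is the one substituent at either end of this chain.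

The alkene `CS(=O)(=O)/[CH:3]=[CH:8]/C` has its double bond between C3 and C8. C3 carries a hydrogen and a methylsulfonyl group, attached through sulfur, which also holds two oxygens and a methyl group. C8 carries a hydrogen and a methyl group. The methylsulfonyl and methyl groups are drawn trans across the double bond. The two ends of the alkene therefore differ, and so do the two ends of the nitrile imine.

Two bonds form, and each joins one molecule to the other. C5-C8 forms at the alkene carbon with the methyl group. N7-C3 forms at the alkene carbon with the methylsulfonyl group. C8-C3 drops to a single bond. C5-N4, a triple bond in the nitrile imine, is a double bond in the product. The product `CS(=O)(=O)[C@@H:3]1[NH:7][N:4]=[CH:5][C@H:8]1C` is drawn with no formal charges, and its ring runs from C3 through N7, N4, C5 and C8 back to C3. N7 and C5 each keep their hydrogen. The methylsulfonyl group stands on C3, the ring neighbour of N7, and the methyl group stands on C8, the ring neighbour of C5. C3 and C8 are both drawn as stereocentres. At the saddle point the reacting atoms C5, N4, N7, C3 and C8 form a ring of five atoms.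

At B3LYP-D3(BJ)/def2-SVP in the gas phase: electronic energies, counted from the complex of the two partners; a bond's progress is the share made of its change in Wiberg bond order between the path's two ends. This step's barrier is 10.5 kcal/mol and its reaction energy -52.1 kcal/mol. At the saddle point C5-C8 measures 2.19 Å (bond order 0.34) and N7-C3 measures 2.44 Å (bond order 0.23). 27%: so far, on the mean, the two forming bonds have come at the saddle point; over 273 steps of the class, computed alike, the median is 23%, and the middle eight tenths run from 19% to 26%: this step lies at the upper edge of that span, within a point of its end. Up to a reaction energy of -56.0 kcal/mol, their median, these steps make up the more downhill half, with saddle points at a median of 22%; the other half at 25%: in this class the bonds have come less far at the saddle points of the more downhill steps; this step is of the less downhill half. Taken class by class, 87 classes computed alike: the classes' saddle points lie at a median of 27% in the third with the most downhill median reaction energies (-107.9 kcal/mol to -31.5 kcal/mol), 39% in the middle third, 51% in the third at the uphill end (-9.5 kcal/mol to +39.7 kcal/mol); this step's class, at -56.0 kcal/mol, belongs to the first third; for related steps textbooks know this direction, the more downhill the earlier the saddle point, as the Hammond postulate. In this step's class the bonds have come within 4 points of the class's median in eight of ten or more of the steps: so much to allow for on a next step of the class; less far the more downhill that next step is.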